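Which bonds have to be made and which have to be broken between the labelled atoms? Take the step as drawn, and you can answer that yourself: `C[C:4]1=[C:3](c2ccc(F)cc2)[CH2:7][O:9][S@:8](=O)[CH2:2]1>>C[C:4]([C:3](c1ccc(F)cc1)=[CH2:7])=[CH2:2].O=[S:8]=[O:9]`. The step drawn here, read from left to right, is a retro-hetero-Diels-Alder loss of sulfur dioxide from a sultine to a diene.

Start with what breaks: C2-S8 and C7-O9, two bonds in all, and you find no bond forming between atoms that were apart. On the left you have the sultine `C[C:4]1=[C:3](c2ccc(F)cc2)[CH2:7][O:9][S@:8](=O)[CH2:2]1`. What is its skeleton? A six-membered ring: C2 is bonded to S8, S8 to O9, O9 to C7, C7 to C3, C3 to C4, and C4 back to C2, with a double bond between C4 and C3. What sits on these atoms? C2 and C7 are methylene carbons, C4 carries a methyl group, C3 carries a para-fluorophenyl group, and S8, a stereocentre as drawn, carries an oxo oxygen beside O9.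

Where do the ring atoms end up? C2, C4, C3 and C7 make up the four-carbon chain of one product, and S8 and O9 belong to the other. On the right, then, you have two molecules. One is the open-chain diene `[CH2:2]=[C:4](C)[C:3](=[CH2:7])c1ccc(F)cc1`: C2-C4 rises to a double bond, C3-C7 rises to a double bond, and C4-C3 drops to a single bond, with C2 and C7 as the methylene ends of the chain. The other is sulfur dioxide `O=[S:8]=[O:9]`: O9-S8 rises to a double bond, and S8 ends up bonded to its two oxygens alone.

By reaction energy is meant the difference between the separate, relaxed molecules of the two sides; the comparison is of electronic energies in the gas phase; the geometries come from B3LYP-D3(BJ)/def2-SVP and stay the same at both levels. At M06-2X/def2-TZVP this step's reaction energy is 12.4 kcal/mol; at ωB97M-V/def2-TZVP it is 10.4 kcal/mol: the reaction energy shifts by -2.0 kcal/mol. For this class (326 counted steps), the shift has its median at -2.0 kcal/mol; -2.5 kcal/mol to -1.1 kcal/mol holds eight of ten; among those counted, this step lies inside that span. For a further step of this class, the class's rule gives that step's reaction energy at ωB97M-V/def2-TZVP as the one at M06-2X/def2-TZVP less 2.0 kcal/mol, give or take 0.9 kcal/mol (how far that span reaches from its median); the margin is on the shift between the two levels alone, not on how accurate either level is. Worked on this step, 12.4 kcal/mol less 2.0 kcal/mol makes 10.4 kcal/mol: the value at ωB97M-V/def2-TZVP, to the tenth.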